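`FC(F)(F)[C:7]1=[C:6](C(F)(F)F)[C@:1]2(c3ccc(Br)cc3)O[C@H:9]1[CH:3]=[CH:2]2>>FC(F)(F)[c:7]1[c:6](C(F)(F)F)[c:1](-c2ccc(Br)cc2)o[cH:9]1.[CH:2]#[CH:3]`

`COC(=O)C[C@:1]12O[C@H:9]([CH:3]=[CH:2]1)[C:7](C(F)(F)F)=[C:6]2C(F)(F)F>>COC(=O)C[c:1]1o[cH:9][c:7](C(F)(F)F)[c:6]1C(F)(F)F.[CH:2]#[CH:3]`

Read from left to right, both reactions drawn here are of one class: each is a retro-Diels-Alder loss of an alkyne from a 7-oxanorbornadiene to a furan.

The same in the 4-bromophenyl member and the (methoxycarbonyl)methyl member: the bicyclic skeleton. A six-membered carbon ring runs C1, C2, C3, C9, C7, C6, and one oxygen bridges C1 and C9, which makes those two atoms the bridgeheads. C2 and C3 are joined by a double bond and each carries a hydrogen. C6 and C7 are joined by the other double bond and each carries a trifluoromethyl group. C9 carries a hydrogen.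

The bond changes are also shared. Two bonds break, C1-C2 and C9-C3, and no bond forms between atoms that were apart. As drawn, C1-C6 and C7-C9 rise to double bonds, C6-C7 drops to a single bond, and C3-C2 rises to a triple bond. C1, C6, C7, C9 and the bridging oxygen end up as the furan ring, with the trifluoromethyl groups still on C6 and C7. C2 and C3 leave as acetylene.

The one change is the group on C1. In the 4-bromophenyl member it is a benzene ring bonded through one carbon, with bromine para to that carbon. In the (methoxycarbonyl)methyl member it is a methylene carbon bonded to C1 and carrying a methyl ester. C1 is itself a reacting atom: its bond to C2 is one of the two that break, so the group sits directly on a bond-breaking atom. In the furan product the group is still on C1, the ring carbon next to oxygen.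

At 1.0 kcal/mol or less a gap counts as too close to call; the barriers are given at B3LYP-D3(BJ)/def2-SVP, in the gas phase, all of them; the zero of both barriers is the reactant at its lowest located minimum; each structure is optimised at B3LYP-D3(BJ)/def2-SVP, and the harmonic frequencies are computed on it at the same level; the free energies are for 298.15 K, each molecule taken as an ideal gas at 1 atm.

In electronic energy the calculation gives 33.9 kcal/mol for the 4-bromophenyl member and 36.2 kcal/mol for the (methoxycarbonyl)methyl member; the gap is 2.3 kcal/mol, and the lower barrier is the 4-bromophenyl member's.

In free energy, the 4-bromophenyl member has a barrier of 31.3 kcal/mol and the (methoxycarbonyl)methyl member one of 31.5 kcal/mol: the two lie 0.2 kcal/mol apart, too close to call.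

The change from electronic energy to free energy moves the 4-bromophenyl member's barrier by -2.6 kcal/mol and the (methoxycarbonyl)methyl member's by -4.7 kcal/mol: the gap (the (methoxycarbonyl)methyl member's barrier less the 4-bromophenyl member's) goes from +2.3 kcal/mol to +0.2 kcal/mol and so moves by 2.1 kcal/mol.

Taking the counted pairs of the class together, 202 pairs of 157 reactions, a single barrier moves by a median of 3.7 kcal/mol, the gap of a pair by a median of 0.2 kcal/mol, signs left aside; eight of ten gaps stay within 0.5 kcal/mol; where the gap is called in electronic energy, in 95 pairs, the order holds in free energy in 82, turns in none and is too close to call in 13; the count takes in this pair too.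

With a further pair of the class in view, the gap in electronic energy carries over to free energy as it is, within 0.5 kcal/mol in eight cases of ten; a single barrier is another matter: its median move, 3.7 kcal/mol, is at least twice the gap's, 0.2 kcal/mol; these numbers are on the change of the kind of energy alone, not on how true the harmonic treatment is.

With 2.1 kcal/mol, the move of this pair's gap lies beyond the allowance of 0.5 kcal/mol; and the order that is called in electronic energy cannot be called in free energy.

How often such an estimate holds was counted on some computed cases of the class; for further cases it may hold less often.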